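Look for the bonds that have to be made and broken, by their atom labels, in this reaction: `CC(C)(C)C[CH2:3][C:7](=O)[CH:1]=[N+:6]=[N-:4]>>CC(C)(C)C[CH2:3][CH:1]=[C:7]=O.[N:6]#[N:4]`. The step drawn here, read from left to right, is a Wolff rearrangement.

Which bond has to be made? One bond between two carbon atoms, C3-C1, forms. Which bonds have to go? Two bonds break: C3-C7, which ties the chain to the carbonyl carbon, and C1-N6, which ties the diazo group to the carbon beside that carbonyl. Two further bonds change their order and are neither made nor broken: C7-C1 rises to a double bond, and N6-N4 rises to a triple bond.

Now take the reactant, `CC(C)(C)C[CH2:3][C:7](=O)[CH:1]=[N+:6]=[N-:4]`. What is it? A diazo ketone. C7 is the carbonyl carbon: it carries the oxygen and has two carbon neighbours, C3 and C1. C3 is a methylene group at the end of a chain; the carbon beyond it is a second methylene group, and that one bears a tert-butyl group. C1 carries one hydrogen and is doubly bonded to N6. N6 carries a formal positive charge, and N4, the terminal nitrogen, carries a formal negative charge. The oxygen remains on C7, the hydrogen remains on C1, and the chain beyond C3 stays as drawn.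

What is new on the right-hand side? The ketene `CC(C)(C)C[CH2:3][CH:1]=[C:7]=O` has C3 on C1, and C7 now bears a double bond to each of its two neighbours. Beside it stands the nitrogen molecule, `N#N`.

Counted from the reactant at its lowest located minimum: electronic energies, gas phase, geometries from B3LYP-D3(BJ)/def2-SVP throughout. The barrier of this step: 37.6 kcal/mol at M06-2X/def2-TZVP; 33.5 kcal/mol at ωB97M-V/def2-TZVP; the move, -4.1 kcal/mol. That move has a median of -4.0 kcal/mol in its class (101 steps computed alike) and runs from -4.3 kcal/mol to -3.7 kcal/mol in eight of ten: this step lies inside that span. Add the class's median to a barrier at M06-2X/def2-TZVP: in eight of ten or more of these steps the sum lay within 0.3 kcal/mol of the barrier at ωB97M-V/def2-TZVP; on a next step of the class allow for as much. This step's own sum, 33.6 kcal/mol, misses its barrier at ωB97M-V/def2-TZVP by 0.1 kcal/mol: within the allowance; taken as it is, the barrier at M06-2X/def2-TZVP misses that at ωB97M-V/def2-TZVP by 4.1 kcal/mol; this step is one of the 101 steps counted.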